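Which groups sit on or next to the reacting atoms of `CC(C)/[CH:5]=[S+:1]/[O-:3].C[C:8]#[CH:7]>>CC(C)[C@H:5]1[S:1][O:3][C:8](C)=[CH:7]1`?

The step drawn here, read from left to right, is a 1,3-dipolar cycloaddition of a sulfine (a thiocarbonyl oxide) to an alkyne.

What does the sulfine bring to the step? Its carbon, C5, bears an isopropyl group and one hydrogen, and a double bond joins it to S1. S1 carries a formal positive charge and has one further neighbour, O3, which carries a formal negative charge. The chain of three atoms C5, S1 and O3 is the reacting part of this molecule, and the isopropyl group stands next to it, on its carbon end.

What does the alkyne bring? This partner is propyne, with a triple bond between C7 and C8. C7 is the terminal carbon and bears one hydrogen. C8 bears the methyl group.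

Which atoms become bonded? The labels pair the ends of the two reacting parts. C5-C7 forms, between the isopropyl-bearing carbon of the sulfine and the hydrogen-bearing end of the alkyne. O3-C8 forms, between the oxygen of the sulfine and the methyl-bearing end of the alkyne. Two new bonds join the molecules.

What becomes of the bonds already present? C5-S1 drops to a single bond. C7-C8 drops to a double bond. The line between S1 and O3 is drawn single on both sides of the arrow.

What is new in the product? It is a neutral five-membered ring of C5, S1, O3, C8 and C7, with both formal charges gone and the remaining double bond inside the ring. C5 is now a stereocentre, drawn with one configuration.

In this class two molecules meet at the saddle point; level, geometries and harmonic frequencies: B3LYP-D3(BJ)/def2-SVP, gas phase; both barriers count from the separated molecules. The energy that vibrations keep at absolute zero, the zero-point energy, differs between starting point and saddle point: that difference is added. This reaction's barrier: 10.7 kcal/mol in electronic energy, 11.8 kcal/mol with zero-point energy; the correction is +1.1 kcal/mol. Four in five of 615 counted reactions of the class show a correction from +0.7 kcal/mol to +1.3 kcal/mol, median +1.0 kcal/mol. What to try on a further reaction of the class: add 1.0 kcal/mol, allow a margin of 0.3 kcal/mol; at least four cases in five stayed inside that. Here: 10.7 kcal/mol plus 1.0 kcal/mol makes 11.7 kcal/mol, against 11.8 kcal/mol computed: 0.1 kcal/mol apart, inside the margin.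

How often such an estimate holds was counted on some computed cases of the class; for further cases it may hold less often.

Oxidised sulfur needs a larger basis than def2-SVP. On the same geometries the more reliable ωB97M-V/def2-TZVP gives this step an electronic barrier of 20.9 kcal/mol.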